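Question: for the step `CC([N:1]=[O:5])[CH:6]([OH:3])[O:7]C>>CC([N:1]([OH:5])[O:7]C)[CH:6]=[O:3]`, what would one forecast from the structures alone for the barrier, for two lengths at the transition state and for the position of the transition state, and what does the calculation give?

The forecaster could see the two drawn structures, the list of bonds that change, and the level and medium that were asked for. It could see no energy, no length and no bond order. The reactant `C[O:7][CH:6]([OH:3])C(C)[N:1]=[O:5]` carries a nitroso group on the carbon next to C6, and C6 bears both a hydroxyl group and a methoxy group. In the product `C[O:7][N:1]([OH:5])C(C)[CH:6]=[O:3]` the methoxy oxygen O7 sits on N1, the former H3 sits on O5, and C6 is an aldehyde carbon. Read off the drawings, O7-N1 forms and O5-H3 forms. O3-H3 breaks and C6-O7 breaks. N1-O5 drops to a single bond, and C6-O3 rises to a double bond.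

The forecaster reasoned that the hydrogen would travel through a comfortable loop of six atoms. It reasoned that the methoxy oxygen would have to cross the carbon between C6 and N1 through an array of four atoms, and it expected poor overlap there. The forecaster thought that the electron flow would help, since the lone pair on O3 should push O7 out while the carbonyl group builds up. It reasoned that N1 should accept the departing oxygen readily, and that placing H3 on O5 should help this further. The forecaster judged that the geometric cost of the small array would outweigh these helps, so it expected a barrier above that of a simple proton transfer yet below that of a bare thermal shift of this kind. For C6-O7 the forecaster reasoned that the carbonyl group would have to be largely built before O7 could reach N1, so it expected this bond to be clearly stretched at the saddle point. For O5-H3 it expected the hydrogen to be roughly midway between its two oxygen atoms. The forecaster expected a large reorganisation of the heavy atoms, and it guessed a central transition state.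

Now the calculation, geometry to begin with. The saddle point found has its reacting atoms in a ring of six, and it shows 1.94 Å for O7-N1 and 1.20 Å for O5-H3 and 1.27 Å for O3-H3 and 1.93 Å for C6-O7 at the transition state. For scale, the calculation gives C6-O7 at 1.40 Å at the reactant end of the path and O3-H3 at 0.97 Å. At the other end it gives O7-N1 at 1.42 Å at the product end of the path and O5-H3 at 0.98 Å. On the two bonds to the hydrogen, O5-H3 at the transition state, 1.20 Å, is shorter than O3-H3, 1.27 Å.

How far has each bond changed? For what comes next, the charges are IAO charges and the bond orders are of Wiberg's kind, in the IAO basis, at B3LYP-D3(BJ)/def2-SVP. By this count O7-N1 has covered 48% of the way to its product bond order at the transition state, and C6-O7 has covered 60% of the way to its product bond order. For the hydrogen, O5-H3 and O3-H3 are about equally far along at the transition state. Over the set, on average the four forming and breaking bonds stand at 55% of their change in bond order at the transition state, and the calculation gives a synchronicity of 0.96 at the transition state. As for the course of the reaction, the path has a single stage. The saddle point has a single imaginary frequency of 1218i cm-1. In that motion O3-H3 makes up 51% of the stretching of the four forming and breaking bonds in the imaginary mode, and O5-H3 makes up 48% of the stretching of the four forming and breaking bonds in the imaginary mode.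

The energies remain. For these, the level is ωB97M-V/def2-TZVP//B3LYP-D3(BJ)/def2-SVP in the gas phase and the energies are given in electronic energy, unless something else is named; a barrier is counted from the minimum at the reactant end of the path. The calculation gives a 50.4 kcal/mol barrier in electronic energy above the minimum at the reactant end of the path at ωB97M-V/def2-TZVP//B3LYP-D3(BJ)/def2-SVP in the gas phase. Across the whole step it gives a reaction energy of 11.2 kcal/mol in electronic energy between the minima at the two ends of the path at ωB97M-V/def2-TZVP//B3LYP-D3(BJ)/def2-SVP in the gas phase.

The verdicts, item by item. On the height of the climb, the blind forecast of 39.0 kcal/mol for the barrier in electronic energy above the minimum at the reactant end of the path at ωB97M-V/def2-TZVP//B3LYP-D3(BJ)/def2-SVP in the gas phase came out 11.4 kcal/mol too low. On the breaking bond to the methoxy oxygen, the blind forecast of 1.95 Å for C6-O7 at the transition state came out 0.02 Å too long, which counts as a hit. On the new bond to the hydrogen, the forecast of 1.25 Å for O5-H3 came out 0.05 Å too long, which counts as a hit. On where the saddle point lies, the blind forecast that the transition state would be central holds: the transition state is central.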